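What is the barrier of the step `CO[C:4]1=[CH:11][C@@H:3]2[C:2](=O)[O:7][C@H:5]1[C:10](SC)=[C:8]2C>>CO[c:4]1[cH:11][cH:3][c:8](C)[c:10](SC)[cH:5]1.O=[C:2]=[O:7]`, and which numbers can stand for that one barrier?

The bonds to break are C3-C2 and C5-O7, and no new bond forms between atoms that were apart. The reactant is bicyclic, and its six-membered carbocycle carries a methoxy, a methylthio and a methyl group. The atoms C2 and O7 leave as carbon dioxide, and the carbocycle remains as the benzene ring of the product. The step drawn here, read from left to right, is a retro-Diels-Alder loss of carbon dioxide from the bicyclic adduct of a 2-pyrone and an alkyne.

How high is the saddle point above the reactant? How far does that height move from one kind of energy to the next? How far does it move with the level of theory on the same geometries, and with a continuum solvent?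

Energies are given in electronic energy at ωB97M-V/def2-TZVP//B3LYP-D3(BJ)/def2-SVP in the gas phase, unless something else is named, and a barrier is counted from the reactant at its lowest located minimum. The answer starts from a barrier of 23.0 kcal/mol in electronic energy above the reactant at its lowest located minimum at ωB97M-V/def2-TZVP//B3LYP-D3(BJ)/def2-SVP in the gas phase. Vibrations enter next, and the same saddle point then has a barrier of 20.9 kcal/mol in electronic energy with zero-point energy above the reactant at its lowest located minimum at ωB97M-V/def2-TZVP//B3LYP-D3(BJ)/def2-SVP in the gas phase. Enthalpy comes next, as a barrier of 21.1 kcal/mol in enthalpy above the reactant at its lowest located minimum at ωB97M-V/def2-TZVP//B3LYP-D3(BJ)/def2-SVP in the gas phase. Free energy comes after it, as a barrier of 20.6 kcal/mol in free energy (harmonic, 1 atm) above the reactant at its lowest located minimum at ωB97M-V/def2-TZVP//B3LYP-D3(BJ)/def2-SVP in the gas phase.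

The treatment of low modes after Grimme places each vibration's entropy between that of a harmonic oscillator and that of a free rotor, closer to the rotor the softer the vibration, and leaves zero-point energy and enthalpy harmonic. With that treatment the step has a barrier of 20.7 kcal/mol in free energy (low modes after Grimme, 1 atm) above the reactant at its lowest located minimum at ωB97M-V/def2-TZVP//B3LYP-D3(BJ)/def2-SVP in the gas phase. The standard state is the last choice of this kind, and its other setting gives a barrier of 20.6 kcal/mol in free energy (harmonic, 1 M) above the reactant at its lowest located minimum at ωB97M-V/def2-TZVP//B3LYP-D3(BJ)/def2-SVP in the gas phase. With the Grimme treatment, that setting carries a barrier of 20.7 kcal/mol in free energy (low modes after Grimme, 1 M) above the reactant at its lowest located minimum at ωB97M-V/def2-TZVP//B3LYP-D3(BJ)/def2-SVP in the gas phase.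

Now the level of theory, on unchanged geometries. Keeping the structures of the saddle point and of the minima on both sides as B3LYP-D3(BJ)/def2-SVP gave them, the barrier in electronic energy above the reactant at its lowest located minimum in the gas phase is 18.0 kcal/mol at B3LYP-D3(BJ)/def2-SVP, 17.2 kcal/mol at B3LYP-D3(BJ)/6-31G(d), 16.1 kcal/mol at B3LYP-D3(BJ)/def2-TZVP, 21.8 kcal/mol at ωB97X-D/def2-TZVP and 23.0 kcal/mol at ωB97M-V/def2-TZVP. Held against the level of the geometry, in electronic energy in the gas phase, the change from B3LYP-D3(BJ)/def2-SVP to B3LYP-D3(BJ)/6-31G(d)//B3LYP-D3(BJ)/def2-SVP moves the barrier, counted from the reactant at its lowest located minimum, by 0.8 kcal/mol, which counts as about the same. The second comparison keeps the functional as well: in electronic energy in the gas phase, the change from B3LYP-D3(BJ)/def2-SVP to B3LYP-D3(BJ)/def2-TZVP//B3LYP-D3(BJ)/def2-SVP lowers the barrier, counted from the reactant at its lowest located minimum, by 1.9 kcal/mol. A change of functional enters in the third comparison, where in electronic energy in the gas phase, the change from B3LYP-D3(BJ)/def2-SVP to ωB97X-D/def2-TZVP//B3LYP-D3(BJ)/def2-SVP raises the barrier, counted from the reactant at its lowest located minimum, by 3.8 kcal/mol.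

Two continuum media come last, each in two models. For the first, going from the gas phase to a conductor-like polarizable continuum model of acetonitrile at B3LYP-D3(BJ)/def2-SVP, in electronic energy, lowers the barrier, counted from the reactant at its lowest located minimum, by 1.9 kcal/mol. Its second model shows that going from the gas phase to the SMD (solvation model based on density) continuum model of acetonitrile at B3LYP-D3(BJ)/def2-SVP, in electronic energy, lowers the barrier, counted from the reactant at its lowest located minimum, by 1.6 kcal/mol. For the other medium, going from the gas phase to a conductor-like polarizable continuum model of toluene at B3LYP-D3(BJ)/def2-SVP, in electronic energy, moves the barrier, counted from the reactant at its lowest located minimum, by 1.0 kcal/mol, which counts as about the same. Its second model shows that going from the gas phase to the SMD (solvation model based on density) continuum model of toluene at B3LYP-D3(BJ)/def2-SVP, in electronic energy, moves the barrier, counted from the reactant at its lowest located minimum, by 0.7 kcal/mol, which counts as about the same.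

Where does the step lead? The step ends with a -50.0 kcal/mol reaction energy in electronic energy between the minima at the two ends of the path at B3LYP-D3(BJ)/def2-SVP in the gas phase. The path also has a -44.1 kcal/mol reaction energy in electronic energy between the minima at the two ends of the path at ωB97M-V/def2-TZVP//B3LYP-D3(BJ)/def2-SVP in the gas phase.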